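`C/[N:3]=[CH:7]/[CH:2]=[C:9](/C)[O:1][C:8](C)=O`

One group changes. The hydrogen on C7 of `C/[N:3]=[CH:7]/[CH:2]=[C:9](/C)[O:1][C:8](C)=O` becomes an ethyl group in `CC[C:7](/[CH:2]=[C:9](/C)[O:1][C:8](C)=O)=[N:3]\C`, and everything else stays as drawn. Both molecules have the same reacting chain: N3 is double-bonded to C7, C7 is joined to C2, C2 is double-bonded to C9, and C9 carries O1, which holds the acetyl group through its carbonyl carbon C8.

In both reactions the acetyl group moves from oxygen to nitrogen. N3-C8 forms and O1-C8 breaks. Along the chain, N3-C7 drops to a single bond, C7-C2 rises to a double bond, C2-C9 drops to a single bond and C9-O1 rises to a double bond.

Where does the ethyl group sit in all this? C7 neither gains nor loses a bond to another atom; its bonds only change order. It is bonded directly to N3, the atom that takes up the acetyl group. The change therefore stands next to an atom that gains a bond.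

That leaves me with several open questions. Does a group at this position touch the barrier, and in which direction? Does it alter how far N3-C8 has come at the transition state, right beside the new group? Does it alter how far O1-C8 has gone, at the other end of the chain? And where does each step end?

Start with the barrier. The level is ωB97M-V/def2-TZVP//B3LYP-D3(BJ)/def2-SVP in the gas phase and the energies are given in electronic energy, unless something else is named; a barrier is counted from the reactant at its lowest located minimum. In the calculation, from the hydrogen member to the ethyl member the barrier in electronic energy above the reactant at its lowest located minimum at ωB97M-V/def2-TZVP//B3LYP-D3(BJ)/def2-SVP in the gas phase goes down by 3.3 kcal/mol, from 10.7 kcal/mol to 7.4 kcal/mol.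

Now the two transition states, side by side. By bond order is meant the Wiberg bond order in the IAO basis, at B3LYP-D3(BJ)/def2-SVP. Looking at the bonds overall, the transition state is early in both members. Then the bond beside the ethyl group: how much of its change has N3-C8 made in each member? How much has O1-C8 made, and how evenly do the two move? The two members are about the same in the mean share of their change in bond order that the two forming and breaking bonds have made, the share of its change in bond order that N3-C8 has made, the share of its change in bond order that O1-C8 has made and the synchronicity, all at the transition state.

Next comes the end of the step, with the acetyl group on N3 and C9-O1 now a double bond. Setting the two sides of each reaction against each other, the reaction energy in electronic energy between the separate, relaxed molecules of the two sides at ωB97M-V/def2-TZVP//B3LYP-D3(BJ)/def2-SVP in the gas phase for the hydrogen member, -7.1 kcal/mol, is higher than that for the ethyl member, -10.5 kcal/mol.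

One last look at the barrier of each member: the barrier in electronic energy above the reactant at its lowest located minimum at B3LYP-D3(BJ)/def2-SVP in the gas phase for the ethyl member, 5.8 kcal/mol, is lower than that for the hydrogen member, 8.2 kcal/mol.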